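Start with what is drawn: `COC(=O)C[N:2]=[N+:8]=[N-:3].CNC(=O)[CH:1]=[CH2:9]>>CNC(=O)[C@@H:1]1[N:3]=[N:8][N:2](CC(=O)OC)[CH2:9]1`. Look at what sits on the reacting atoms. N2 is the azide nitrogen that bears a methylene group, and that methylene carries the methyl ester. N3 is the terminal nitrogen and carries no substituent, with N8 between the two. On the alkene, C1 bears the amide carbonyl group, while C9 is a plain methylene end. Which bonds must form? N2-C9 forms and N3-C1 forms, and C9-C1 and N2-N8 each drop to a single bond. The product is drawn with a five-membered ring. As drawn, from left to right, this step is a 1,3-dipolar cycloaddition of an azide to an alkene.

What would you expect from these groups alone? The forecaster reasoned that the amide carbonyl would make the alkene the electron-poor partner. It expected the ester to pull some density away from N2 and so to lower the donor level of the azide. The forecaster expected a barrier above that of the easiest azide additions to alkenes, but it expected one well below that of an unactivated alkene. Two new sigma bonds in place of two pi bonds should release energy, and the new ring and the lost amide-alkene conjugation should temper that.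

How high is the barrier, then? Here the level is ωB97M-V/def2-TZVP//B3LYP-D3(BJ)/def2-SVP in the gas phase, energies are told in electronic energy and a barrier is measured from the separated molecules, save where something else is named. The calculation gives a barrier that comes to 13.2 kcal/mol in electronic energy above the separated molecules at ωB97M-V/def2-TZVP//B3LYP-D3(BJ)/def2-SVP in the gas phase. The blind forecast of 21.0 kcal/mol for the barrier in electronic energy above the separated molecules at ωB97M-V/def2-TZVP//B3LYP-D3(BJ)/def2-SVP in the gas phase proved 7.8 kcal/mol too high.

What happens if you keep the structures and change the method? Level after level on the same structures (the saddle point and the minima on both sides, from B3LYP-D3(BJ)/def2-SVP), the barrier in electronic energy above the separated molecules in the gas phase reads 5.9 kcal/mol at B3LYP-D3(BJ)/def2-SVP, 12.3 kcal/mol at M06-2X/6-311+G(d,p), 15.8 kcal/mol at M06-2X/def2-TZVP, 15.8 kcal/mol at ωB97X-D/def2-TZVP and 13.2 kcal/mol at ωB97M-V/def2-TZVP. Now take the geometry's own level as your reference. In electronic energy in the gas phase, the change from B3LYP-D3(BJ)/def2-SVP to M06-2X/6-311+G(d,p)//B3LYP-D3(BJ)/def2-SVP raises the barrier, counted from the separated molecules, by 6.4 kcal/mol. Next, in electronic energy in the gas phase, the change from B3LYP-D3(BJ)/def2-SVP to M06-2X/def2-TZVP//B3LYP-D3(BJ)/def2-SVP raises the barrier, counted from the separated molecules, by 9.9 kcal/mol. Likewise, in electronic energy in the gas phase, the change from B3LYP-D3(BJ)/def2-SVP to ωB97X-D/def2-TZVP//B3LYP-D3(BJ)/def2-SVP raises the barrier, counted from the separated molecules, by 9.9 kcal/mol.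

Now change the medium. The barrier, counted from the separated molecules, rises by 4.0 kcal/mol on the way from the gas phase into a conductor-like polarizable continuum model of acetonitrile, at B3LYP-D3(BJ)/def2-SVP, in electronic energy. Alongside that, the barrier, counted from the separated molecules, rises by 2.6 kcal/mol on the way from the gas phase into the SMD (solvation model based on density) continuum model of acetonitrile, at B3LYP-D3(BJ)/def2-SVP, in electronic energy. For the other solvent, the barrier, counted from the separated molecules, rises by 2.2 kcal/mol on the way from the gas phase into a conductor-like polarizable continuum model of toluene, at B3LYP-D3(BJ)/def2-SVP, in electronic energy. Finally, the barrier, counted from the separated molecules, moves by 0.9 kcal/mol on the way from the gas phase into the SMD (solvation model based on density) continuum model of toluene, at B3LYP-D3(BJ)/def2-SVP, in electronic energy: the two values count as about the same.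

Your last question: where does the step lead? The step ends with a -27.0 kcal/mol reaction energy in electronic energy between the minima at the two ends of the path at ωB97M-V/def2-TZVP//B3LYP-D3(BJ)/def2-SVP in the gas phase. The same step has a -22.5 kcal/mol reaction energy in electronic energy between the minima at the two ends of the path at B3LYP-D3(BJ)/def2-SVP in the gas phase. It also has a -34.6 kcal/mol reaction energy in electronic energy between the separate, relaxed molecules of the two sides at ωB97M-V/def2-TZVP//B3LYP-D3(BJ)/def2-SVP in the gas phase. The blind forecast of -30.0 kcal/mol for the reaction energy in electronic energy between the separate, relaxed molecules of the two sides at ωB97M-V/def2-TZVP//B3LYP-D3(BJ)/def2-SVP in the gas phase proved 4.6 kcal/mol too high.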